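Two bonds have to be made in `c1ccc([C:8]#[N+:6][S-:1])cc1.C[C:7]#[C:9]C1OCCO1>>C[c:7]1[c:8](-c2ccccc2)[n:6][s:1][c:9]1C1OCCO1`: C8-C7 and S1-C9. Reading it like any scheme on the board, I start with what joins to what. The nitrile sulfide `[S-:1][N+:6]#[C:8]c1ccccc1` is a chain of three atoms, S1, N6 and C8, with the negative formal charge on S1, the positive one on N6 and the phenyl ring on C8. The alkyne `C[C:7]#[C:9]C1OCCO1` has its triple bond between C7 and C9, with the methyl group on C7 and the ring with two oxygen atoms on C9. C8-C7 joins the carbon that bears the phenyl ring to the carbon that bears the methyl group, and S1-C9 joins sulfur to the carbon that bears the ring with two oxygen atoms. C8-N6 and C7-C9 are both drawn as triple bonds on the left, and on the right both stand in the new ring. A five-membered ring with one nitrogen and one sulfur closes. In the drawn product the phenyl ring and the methyl group stand on neighbouring ring atoms, and the ring with two oxygen atoms stands next to the sulfur. Every atom on the left reappears on the right.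

The step drawn here, read from left to right, is a 1,3-dipolar cycloaddition of a nitrile sulfide to an alkyne.

For the numbers, here the level is B3LYP-D3(BJ)/def2-SVP in the gas phase, energies are told in electronic energy and a barrier is measured from the complex of the two partners, save where something else is named. Bond orders are Wiberg bond orders in the IAO basis.

The atoms to watch are C8 with C7, and S1 with C9. 3% into the stretch of the path in which the bonds change, the electronic energy at B3LYP-D3(BJ)/def2-SVP in the gas phase stands at 18.0 kcal/mol above the complex of the two partners; C8-C7 is 2.75 Å long (bond order 0.05), S1-C9 is 2.80 Å long (0.09).

Where on the way does the transition state lie? 25% of the stretch of the path in which the bonds change lies before the transition state.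

How high is it? The climb comes out as a 21.1 kcal/mol barrier in electronic energy above the complex of the two partners at B3LYP-D3(BJ)/def2-SVP in the gas phase. Beside it stands a 21.8 kcal/mol barrier in electronic energy above the complex of the two partners at ωB97M-V/def2-TZVP//B3LYP-D3(BJ)/def2-SVP in the gas phase.

How far have the bond changes come there? Judged by how far the bond changes have come at the transition state, 18% on average (under 40% early, over 60% late), the transition state is early; the per cent of the stretch says where it lies on the way, which is another measure. Along the path the bonds change in one stage.

Now back to C8-C7 and S1-C9, the two bonds the ring needs. 98% into the stretch of the path in which the bonds change, the electronic energy at B3LYP-D3(BJ)/def2-SVP in the gas phase stands at 49.0 kcal/mol below the complex of the two partners; C8-C7 is 1.48 Å long (bond order 1.16), S1-C9 is 1.86 Å long (1.09).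

Mind that the point at 98% of that stretch is not the path's end: its energy stands 16.7 kcal/mol above the minimum at the product end of the path. For the step as a whole the calculation gives a reaction energy of -65.7 kcal/mol in electronic energy between the minima at the two ends of the path at B3LYP-D3(BJ)/def2-SVP in the gas phase. With the geometries unchanged, a better level, ωB97M-V/def2-TZVP, gives this step a reaction energy of -75.5 kcal/mol.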